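Study notes: a ring that loses dinitrogen. The forecaster could see the drawn structures and the list of bonds that change; it could see no number of the calculation.

So I start where it started. The reactant is `COC[C@H]1C=CCN=N1`, with labels `COC[C@H:4]1[CH:6]=[CH:5][CH2:9][N:7]=[N:2]1`. The ring is six-membered. Going round it: C4, C6, C5, C9, N7, N2, and back to C4. The ring holds two double bonds, C6-C5 and N7-N2. C4 is the stereocentre and carries the methoxymethyl group, while C9 is a plain methylene. The products are the diene `C=C/C=C\COC` and dinitrogen, `N#N`.

Now the bookkeeping, read straight off the drawings. Two bonds break: C4-N2 and C9-N7. Nothing new is joined, and every other change is a change of order. C4-C6 and C5-C9 rise to double bonds, C6-C5 drops to a single bond, and N7-N2 goes from a double to a triple bond. The C4-C6 double bond of the diene is drawn cis.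

From these structures the forecaster reasoned that dinitrogen as the leaving fragment would give a strong driving force. It concluded that the transition state should be early, with the two breaking bonds only moderately stretched. The forecaster argued that the substituted carbon C4 should stabilise developing radical or partial positive character better than the methylene C9. It expected C4-N2 to be stretched further than C9-N7 at the transition state. The forecaster reasoned that the nitrogen-nitrogen bond would strengthen greatly along the way, so the extrusion should be facile. The forecaster guessed a definite barrier and a definite length for each breaking bond.

Now the calculation, one item at a time. The saddle point has a single imaginary frequency of 550i cm-1.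

How far has each breaking bond stretched? Start with the bond next to the substituent. The calculation has C4-N2 at 1.50 Å at the reactant end of the path and C4-N2 at 1.84 Å at the transition state. The forecast of 2.20 Å for C4-N2 was 0.36 Å too long. The other breaking bond runs from C9-N7 at 1.50 Å at the reactant end of the path to C9-N7 at 1.88 Å at the transition state. The forecast of 2.05 Å for C9-N7 was 0.17 Å too long. C9-N7 at the transition state, 1.88 Å, is longer than C4-N2, 1.84 Å.

Lengths alone leave open how much of each bond is gone, so bond orders come next. A note on the yardstick: the bond orders are of Wiberg's kind, in the IAO basis and the charges are IAO charges, at B3LYP-D3(BJ)/def2-SVP. The two breaking bonds carry a bond order of 0.57 for C4-N2 at the transition state and a bond order of 0.56 for C9-N7.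

How far have the other four bonds moved by then? The carbon frame has a bond order of 1.25 for C4-C6, a bond order of 1.30 for C5-C9 and a bond order of 1.59 for C6-C5. The nitrogen pair shows a bond order of 2.37 for N7-N2.

Where on the way does the saddle point stand? C4-N2 has covered 40% of the way to its product bond order, and C9-N7 has covered 43% of the way to its product bond order. On average the two breaking bonds stand at 41% of their change in bond order. The blind forecast that the transition state would be early does not hold: the transition state is central.

How do the two breaking bonds compare in their motion? C9-N7 and C4-N2 are about equally far along at the transition state. Along the path C9-N7 and C4-N2 change together. C4-N2 makes up 48% of the stretching of the two breaking bonds in the imaginary mode, and C9-N7 makes up 52% of the stretching of the two breaking bonds in the imaginary mode. As for the shape of the whole profile, the path has a single stage.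

That leaves the energies, which I keep for the end of these notes. Energies are given in electronic energy at ωB97X-D/def2-TZVP//B3LYP-D3(BJ)/def2-SVP in the gas phase, unless something else is named, and a barrier is counted from the minimum at the reactant end of the path. For the whole step the calculation gives a -35.4 kcal/mol reaction energy in electronic energy between the minima at the two ends of the path at ωB97X-D/def2-TZVP//B3LYP-D3(BJ)/def2-SVP in the gas phase. The climb to the saddle point comes out as a 17.6 kcal/mol barrier in electronic energy above the minimum at the reactant end of the path at ωB97X-D/def2-TZVP//B3LYP-D3(BJ)/def2-SVP in the gas phase. The blind forecast of 23.0 kcal/mol for the barrier in electronic energy above the minimum at the reactant end of the path at ωB97X-D/def2-TZVP//B3LYP-D3(BJ)/def2-SVP in the gas phase was 5.4 kcal/mol too high.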